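Seen by the forecaster were the drawn structures and the list of bonds that change; hidden from it was every number of the calculation. The step as drawn is `CC(C)(C)O[C@@](Oc1ccccc1)([N@@H+:3]1CCN[C@H](CN(CCCCN)[C@H]2CCCc3cccnc32)C1)[O-:7].c1cc[nH:8][c:5](c1)=[O:1]>>C(O[C@@]([OH:7])(Oc1ccccc1)[N:3]1CCN[C@@H](C1)CN([C@H]1CCCc2cccnc12)CCCCN)(C)(C)C.c1cc[c:5]([n:8]c1)[OH:1]`. What happens here is a proton relay via 2-pyridone that turns a zwitterionic tetrahedral adduct into the neutral one. In the reactant adduct, one central carbon bears a tert-butoxy group, a phenoxy group, the ammonium nitrogen N3 and the alkoxide oxygen O7. N3 carries H3. In the pyridone, N8 carries H8 and C5 carries O1. O7-H8 and H3-O1 form, while N3-H3 and N8-H8 break.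

The forecaster pictured the pyridone as a bridge between N3 and O7. The forecaster reasoned that separated charges on nearby atoms would cost a great deal, so the adduct should lie high in a shallow minimum. Neutralising those charges should release much energy even after paying for the less favourable tautomer. The forecaster expected the heavy atoms to lie close together in the reactant. The forecaster concluded that the barrier should be mainly the cost of shortening the contacts and shifting the protons. The forecaster reasoned that O7 was the strongest base present, so N8-H8 should be clearly stretched at the saddle point. N3-H3 should be less advanced there, with some lengthening from donation to O1. The forecaster expected a driving force that would keep both stretches moderate.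

The source of both energies and geometries is a neural network potential, OrbMol v2. Values are gas-phase electronic energy, measured from the minimum at the start of the path, save where noted; at the start of the path the molecules lie together as a single complex. The calculation returns a 1.1 kcal/mol reaction energy, from one end of the path to the other, where the products lie together as one complex. At this level, and from complex to complex, the guess that the step would release much energy did not hold. The saddle point comes with a barrier of 5.5 kcal/mol. The blind forecast of 3.0 kcal/mol for the barrier came out 2.5 kcal/mol too low. A single starting conformer underlies the barrier.

The bonds themselves come next. Bond orders are Wiberg's, taken from GFN2-xTB. O7-H8 is a new bond. The transition state shows an O7-H8 separation of 1.13 Å at the saddle beside an O7-H8 bond order of 0.53. The product has O7-H8 at 1.00 Å at the end of the path. H3-O1 is the other new bond. Here the transition state shows an H3-O1 separation of 1.48 Å in the transition state beside an H3-O1 bond order of 0.20. The product has H3-O1 measuring 1.01 Å at the product end. O7-H8 at the saddle, 1.13 Å, is shorter than H3-O1, 1.48 Å. On the ring of the pyridone, the saddle point has an O1-C5 bond order of 1.39 at the saddle point.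

The two bonds that break remain. N3-H3 is the one at the ammonium nitrogen. The saddle point shows an N3-H3 bond order of 0.69. The reactant has an N3-H3 separation of 1.04 Å at the reactant end of the path, set against N3-H3 measuring 1.10 Å in the transition structure. The guess of 1.18 Å for N3-H3 lay 0.08 Å too long. N8-H8 is the one on the pyridone. The saddle point shows an N8-H8 bond order of 0.33. The reactant has N8-H8 measuring 1.05 Å at the reactant end of the path, set against N8-H8 measuring 1.38 Å at the transition state. The guess of 1.35 Å for N8-H8 ended up 0.03 Å too short. The potential imitates ωB97M-V/def2-TZVPD. The energy of the saddle point was lowered by three tenths of a kcal/mol, to agree with DFT on related steps.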